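`C[Si](C)(C)C[C:6]1=[CH:9][CH:4]=[CH:8][CH2:5][S:2]1`

Let us put the ring on the board and read it as drawn. C6 carries a trimethylsilylmethyl group, a methylene joined to silicon with its three methyl groups. S2 sits between C6 and C5 in a six-membered ring that runs on through C9, C4 and C8. C5, next to sulfur, is the saturated ring carbon, a methylene with nothing else on it. The two ring double bonds as drawn are C6-C9 and C4-C8. Here is the step we want to think through: `C[Si](C)(C)C[C:6]1=[CH:9][CH:4]=[CH:8][CH2:5][S:2]1>>C[Si](C)(C)C[C:6](/[CH:9]=[CH:4]\[CH:8]=[CH2:5])=[S:2]`.

The step drawn here, read from left to right, is a six-electron ring opening of a 2H-thiopyran, in which the bond from sulfur to the saturated ring carbon breaks, to an open-chain thiocarbonyl compound with a cis middle double bond.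

Comparing the two sides, we see that S2-C5 breaks. S2-C6 rises to a double bond, and C5-C8 and C4-C9 each rise to a double bond. C9-C6 drops to a single bond, and C8-C4 drops to a single bond. C6 ends up as the thiocarbonyl carbon with the silylmethyl group still on it, and C5 ends up as a terminal methylene.

Now, what would one expect from these structures alone? The forecaster reasoned that thione pi bonds are weak, so the open form should lie somewhat above the closed ring. That should push the transition state toward the product side and make it late, with S2-C5 well stretched. The forecaster judged that the long and soft carbon-sulfur bond and the diffuse lone pairs of sulfur would ease the electron reorganization and keep the barrier down. One bond breaking while the pi system shifts in a single concerted motion should give one transition state and one stage, with no intermediate shoulder.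

Now we walk the path. For the energies, unless something else is named, barriers are counted from the minimum at the reactant end of the path and given in electronic energy, in the gas phase, at B3LYP-D3(BJ)/def2-SVP. For the bonds, by bond order is meant the Wiberg bond order in the IAO basis. Our eye stays on S2-C5, and at 6% of the stretch of the path in which the bonds change, the electronic energy at B3LYP-D3(BJ)/def2-SVP in the gas phase is 7.3 kcal/mol above the minimum at the reactant end of the path, with S2-C5 at 1.99 Å (bond order 0.93).

Where does the transition state lie? The transition state is reached at 71% of the stretch of the path in which the bonds change. We stay with S2-C5, and at 71% of the stretch of the path in which the bonds change, the electronic energy at B3LYP-D3(BJ)/def2-SVP in the gas phase is 24.5 kcal/mol above the minimum at the reactant end of the path, with S2-C5 at 2.60 Å (bond order 0.31). The point at 71% of that stretch is not the path's end: its energy stands 5.1 kcal/mol above the minimum at the product end of the path. The calculation finds a 19.4 kcal/mol reaction energy in electronic energy between the minima at the two ends of the path at B3LYP-D3(BJ)/def2-SVP in the gas phase.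

How high is the barrier? We have a barrier that comes to 31.9 kcal/mol in electronic energy above the minimum at the reactant end of the path at ωB97M-V/def2-TZVP//B3LYP-D3(BJ)/def2-SVP in the gas phase. The path itself carries a barrier that comes to 24.5 kcal/mol in electronic energy above the minimum at the reactant end of the path at B3LYP-D3(BJ)/def2-SVP in the gas phase. The blind forecast of 26.0 kcal/mol for the barrier in electronic energy above the minimum at the reactant end of the path at B3LYP-D3(BJ)/def2-SVP in the gas phase came out 1.5 kcal/mol too high, which counts as a hit.

How far has the bond change come at that saddle point? The blind forecast that the transition state would be late holds: judged by how far the bond change has come at the transition state, 74% (under 40% early, over 60% late), the transition state is late; the per cent of the stretch says where it lies on the way, which is another measure.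

And the shape of the path? The blind forecast that the path would run in one stage holds: the path has a single stage.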